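`c1ccc([C:3]([CH:1]=[C:5]=[O:2])=[O:6])cc1.COC(=O)[CH:7]=[O:4]>>COC(=O)[C@H:7]1[O:6][C:3](c2ccccc2)=[CH:1][C:5](=[O:2])[O:4]1`

`c1ccc([C:3]([CH:1]=[C:5]=[O:2])=[O:6])cc1.[CH2:7]=[O:4]>>c1ccc([C:3]2=[CH:1][C:5](=[O:2])[O:4][CH2:7][O:6]2)cc1`

The pair shown is made of two reactions of a single class: from left to right as drawn, a [4+2] cycloaddition of an alpha-oxoketene with a carbonyl compound to a 1,3-dioxin-4-one each time.

One group separates these two drawings: the methoxycarbonyl member has a methoxycarbonyl group on C7, and the hydrogen member has a hydrogen there. On the left-hand side of each reaction stand two molecules. The two members share the first of them: a phenyl group on the ketone carbon C3, whose oxygen is O6, with C3 joined to the ketene unit of C1, C5 and O2. The second molecule brings the carbonyl C7-O4. In the methoxycarbonyl member it is an aldehyde whose C7 carries the ester group and one hydrogen; in the hydrogen member it is formaldehyde, whose C7 carries two hydrogens.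

On the right-hand side of each reaction stands one molecule, with a six-membered ring running O6, C3, C1, C5, O4, C7 and back to O6. Two bonds are new, O6-C7 and C5-O4, and they close this ring. No bond is gone outright. O6-C3, C1-C5 and C7-O4 each drop to a single bond, and C3-C1 rises to a double bond.

The changed group sits directly on an atom whose bonds change. On the left-hand side of the methoxycarbonyl member it is attached to C7, the carbon of the carbonyl C7-O4. On the right-hand side it is attached to C7 as well, now the ring carbon between O6 and O4. The hydrogen member has its hydrogen in that place on each side.

Reaction energies are ranked with their signs, the more negative being the lower, and not ranked at 1.0 kcal/mol or less apart; the structures of reactants and products were optimised once, at B3LYP-D3(BJ)/def2-SVP, and both levels use them; the reaction energies compared are electronic ones, for the gas phase; either member's reaction energy is a difference between the separate, relaxed molecules of the two sides: right-hand side less left-hand side.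

The reaction energies at B3LYP-D3(BJ)/def2-SVP are -35.3 kcal/mol (the methoxycarbonyl member) and -36.9 kcal/mol (the hydrogen member): the hydrogen member is lower in reaction energy by 1.6 kcal/mol.

The methoxycarbonyl member's reaction energy at B3LYP-D3(BJ)/def2-TZVP amounts to -27.7 kcal/mol, the hydrogen member's to -30.7 kcal/mol; the difference comes to 3.0 kcal/mol, and the lower value belongs to the hydrogen member.

The difference, the hydrogen member's reaction energy less the methoxycarbonyl member's, is what a formal exchange would cost or give: the hydrogen member's reaction forwards together with the methoxycarbonyl member's backwards.

Putting B3LYP-D3(BJ)/def2-TZVP in place of B3LYP-D3(BJ)/def2-SVP shifts the methoxycarbonyl member's reaction energy by +7.6 kcal/mol and the hydrogen member's by +6.2 kcal/mol; that takes the difference from -1.6 kcal/mol to -3.0 kcal/mol: a change of 1.4 kcal/mol.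

For this class the count runs over 824 pairs, which draw on 468 reactions: a pair's difference changes by a median of 0.5 kcal/mol, against 7.5 kcal/mol for a reaction energy alone, both as sizes; in eight pairs out of ten the change is 1.0 kcal/mol or less; for the 551 pairs that can be ranked at B3LYP-D3(BJ)/def2-SVP, the ranking at B3LYP-D3(BJ)/def2-TZVP is the same in 502, reversed in none and too close to call in 49; that count includes this pair.

Looking ahead to the next pair of this class, estimate the difference at B3LYP-D3(BJ)/def2-TZVP by the one at B3LYP-D3(BJ)/def2-SVP; eight times out of ten the two lie within 1.0 kcal/mol; of the 551 ranked pairs the ranking survives in 502; for a single reaction energy the median shift is 7.5 kcal/mol, two times the difference's 0.5 kcal/mol or more; the counts compare one setting with the other and give no verdict on either level.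

For this pair the rule is off by 1.4 kcal/mol, a miss outside the 1.0 kcal/mol that covers eight pairs in ten; the hydrogen member stays the lower member, at B3LYP-D3(BJ)/def2-SVP and at B3LYP-D3(BJ)/def2-TZVP.

How often such an estimate holds was counted on some computed cases of the class; for further cases it may hold less often.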